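Let us begin with what the forecaster had in front of it: the two structures, the bonds that change, the level and the medium. It saw no energy, no length and no bond order from the calculation. We put the same drawing on our board: `C1COC(C/[C:4](=[O+:1]/[O-:7])[CH2:3]C2OCCO2)O1>>C1COC(C/[C:4]([O:1][OH:7])=[CH:3]\C2OCCO2)O1`.

The step drawn here, read from left to right, is a 1,4-shift of a hydrogen from the syn alkyl group of a carbonyl oxide to its end oxygen.

Let us read the left side slowly. C4 carries O1 by a double bond, O1 has a formal positive charge, and the end oxygen O7 has a formal negative charge. C4 is also bonded to C3, which carries H3, a second hydrogen and a dioxolane ring. The other substituent on C4 is the same kind of group, a methylene with its own dioxolane ring. On the right side the former H3 sits on O7, and C3 keeps one hydrogen and its ring. H3-O7 forms and H3-C3 breaks. C3-C4 rises to a double bond, and C4-O1 drops to a single bond.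

Now we follow the forecaster's reasoning. The forecaster reasoned that O7 would act as a strong internal base. It thought that the neighbouring C4 would activate the bond between C3 and H3. The forecaster assumed that the ring oxygens on the C3 side would make H3 slightly more acidic. The forecaster judged that a cyclic transition state would be somewhat awkward for moving a hydrogen, and that this would keep the barrier from being low. The forecaster pictured H3 roughly midway between C3 and O7, and it guessed a length for each of these two bonds. The forecaster concluded that the transition state would be central because a strongly exothermic step would still need a nearly complete transfer of H3.

Now we turn to the calculation. Energies are given in electronic energy at ωB97M-V/def2-TZVP//B3LYP-D3(BJ)/def2-SVP in the gas phase, unless something else is named, and a barrier is counted from the reactant at its lowest located minimum. We begin with a -21.3 kcal/mol reaction energy in electronic energy between the separate, relaxed molecules of the two sides at ωB97M-V/def2-TZVP//B3LYP-D3(BJ)/def2-SVP in the gas phase.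

How high is the climb? The calculation gives a 13.4 kcal/mol barrier in electronic energy above the reactant at its lowest located minimum at ωB97M-V/def2-TZVP//B3LYP-D3(BJ)/def2-SVP in the gas phase. The blind forecast of 16.5 kcal/mol for the barrier in electronic energy above the reactant at its lowest located minimum at ωB97M-V/def2-TZVP//B3LYP-D3(BJ)/def2-SVP in the gas phase was 3.1 kcal/mol too high.

Next we go to the saddle point itself, where the optimised structure has a single imaginary frequency of 1537i cm-1. Of the stretching of the two forming and breaking bonds in the imaginary mode, H3-O7 makes up 60%.

Where does H3 sit? For the bond that breaks, we write down an H3-C3 distance of 1.11 Å at the reactant end of the path, and next comes an H3-C3 distance of 1.34 Å at the transition state. The forecast of 1.32 Å for H3-C3 was 0.02 Å too short, which counts as a hit.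

On the other side of H3, the saddle point has an H3-O7 distance of 1.36 Å. The forecast of 1.27 Å for H3-O7 was 0.09 Å too short, which counts as a hit. This bond closes the path with an H3-O7 distance of 0.97 Å at the product end of the path.

We still have to look at the electrons, so we add two more columns to the board. Bond orders are Wiberg bond orders in the IAO basis and charges are IAO charges, at B3LYP-D3(BJ)/def2-SVP. For the moving atom we note a charge of 0.17 e on H3 at the reactant end of the path and a charge of 0.24 e on H3 at the transition state. The carbon it leaves shows a charge of -0.29 e on C3 at the reactant end of the path and a charge of -0.37 e on C3 at the transition state. The oxygen it reaches shows a charge of -0.46 e on O7 at the reactant end of the path and a charge of -0.40 e on O7 at the transition state.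

What do the bonds look like at the saddle point? We read H3-O7 with a bond order of 0.37 and H3-C3 with a bond order of 0.50. Beside them we write C3-C4 with a bond order of 1.30 and C4-O1 with a bond order of 1.32.

How far has each changing bond come? H3-O7 has made 41% of its change in bond order, and H3-C3 has made 44% of its change in bond order. The two forming and breaking bonds have made 43% of their change in bond order on average. H3-C3 and H3-O7 are about equally far along at the transition state. Along the path the bonds change in one stage. The blind forecast that the transition state would be central holds: this is a central transition state.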